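`COC(=O)[N-:8]/[N+:9](C)=[N:6]/C.c1cc([C:3]#[CH:5])co1`

N6-C3 and N8-C5 are the two bonds to make in `COC(=O)[N-:8]/[N+:9](C)=[N:6]/C.c1cc([C:3]#[CH:5])co1>>COC(=O)[N:8]1[N:9](C)[N:6](C)[C:3](c2ccoc2)=[CH:5]1`; the list of bonds to break is empty. The step drawn here, read from left to right, is a 1,3-dipolar cycloaddition of an azimine to an alkyne.

The azimine `C/[N:6]=[N+:9](\C)[N-:8]C(=O)OC` is an open chain of three nitrogens, N8, N9 and N6, with N9 in the middle. As drawn, N8 carries the formal negative charge and N9 the formal positive charge. N8 also bears a methoxycarbonyl group. N9 bears a methyl group and has a double bond to N6, which bears a second methyl group. N8 and N6 are the two ends of the chain, and each of them takes up one new bond.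

The alkyne `[CH:5]#[C:3]c1ccoc1` is a furan with an ethynyl group on a ring carbon that has no bond to the ring oxygen. C3 is the alkyne carbon attached to the furan ring, and C5 is the terminal alkyne carbon, which bears the hydrogen. The pairing as drawn joins N6, the methyl-bearing end of the chain, to the furan-bearing C3, and N8, the end with the methoxycarbonyl group, to the hydrogen-bearing C5.

N6-N9 drops to a single bond, and C3-C5 drops to a double bond. N9-N8 is drawn as a single bond on both sides of the arrow. The furan ring and the methoxycarbonyl group stand unchanged in the drawing. The formal charges on N8 and N9 are gone from the drawn product. What is new in it is a five-membered ring of N8, N9, N6, C3 and C5, in which N8 bears the methoxycarbonyl group, N9 and N6 a methyl group each, C3 the furan ring and C5 its hydrogen.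

Gas phase, electronic energies, barriers from the separated molecules; the geometries come from B3LYP-D3(BJ)/def2-SVP. This step's barrier is 15.6 kcal/mol at B3LYP/def2-SVP and 6.2 kcal/mol at B3LYP-D3(BJ)/def2-SVP: it moves by -9.4 kcal/mol. That move has a median of -8.8 kcal/mol in its class (255 steps computed alike) and runs from -10.2 kcal/mol to -7.4 kcal/mol in eight of ten: this step lies inside that span. What to allow for on a next step of this class computed alike: 1.4 kcal/mol around the barrier at B3LYP/def2-SVP with the class's median added, as in eight of ten or more of these steps. Held against this step: the sum, 6.8 kcal/mol, lies 0.6 kcal/mol from the barrier at B3LYP-D3(BJ)/def2-SVP, 6.2 kcal/mol: inside the allowance.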